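`C/[N+:2]([O-:6])=[CH:4]/C1CC1.C[C:7]#[CH:1]>>C[N:2]1[O:6][C:7](C)=[CH:1][C@H:4]1C1CC1`

`CC(=O)/[CH:4]=[N+:2](/C)[O-:6].C[C:7]#[CH:1]>>CC(=O)[C@H:4]1[N:2](C)[O:6][C:7](C)=[CH:1]1`

Taken from left to right as drawn, the one reaction is a 1,3-dipolar cycloaddition of a nitrone to an alkyne and so is the other.

The one change between the two structures is the group on C4: a cyclopropyl ring in the cyclopropyl member, an acetyl group in the acetyl member. The left-hand side of each reaction holds two separate molecules. One is the nitrone, where C4 is double-bonded to N2, and N2, with a positive formal charge, is bonded to O6, with a negative one. The other is the alkyne, with a triple bond between C1, the end carbon bearing hydrogen, and C7, which bears a methyl group. The right-hand side of each reaction is a single molecule with a five-membered ring running N2, O6, C7, C1, C4 and back to N2. Its new bonds are C4-C1 and O6-C7. C4-N2 drops to a single bond, and C1-C7 is a double bond on the right. The formal charges on N2 and O6 are gone. No two labelled atoms joined on the left come apart on the right. On both sides the changed group sits directly on C4, an atom whose bonds change. On the right-hand side C4 is the ring atom between N2 and C1. In the acetyl member the carbonyl carbon is bonded to C4, and the carbonyl oxygen stands two bonds from C4.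

Lower means more negative or less positive, and a lower member is named only where the two differ by more than 1.0 kcal/mol; the reaction energies compared are electronic ones, from the single level B3LYP-D3(BJ)/def2-SVP; reactants and products keep their gas-phase structures, and the solvent model is applied to these in a single-point calculation; one definition serves both members: right-hand side less left-hand side, taken between the separate, relaxed molecules of the two sides.

In the gas phase, -49.8 kcal/mol is computed as the reaction energy of the cyclopropyl member, -47.6 kcal/mol as that of the acetyl member, so that the cyclopropyl member lies 2.2 kcal/mol lower.

The cyclopropyl member's reaction energy in a conductor-like polarizable continuum model of acetonitrile amounts to -42.9 kcal/mol, the acetyl member's to -42.7 kcal/mol: a difference of 0.2 kcal/mol, too close to call.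

Run the acetyl member's reaction forwards and the cyclopropyl member's backwards, on paper: the energy of that exchange is the acetyl member's reaction energy less the cyclopropyl member's.

As the medium changes, the cyclopropyl member's reaction energy shifts by +6.9 kcal/mol, the acetyl member's by +4.9 kcal/mol; the difference reads +2.2 kcal/mol in the gas phase and +0.2 kcal/mol in the conductor-like model of acetonitrile and so changes by 2.0 kcal/mol.

The count for this class covers 301 pairs built from 307 reactions: signs aside, the median is 5.4 kcal/mol for a reaction energy's shift and 0.4 kcal/mol for a difference's change, and 1.0 kcal/mol bounds the change in eight pairs out of ten; ranking is possible in the gas phase for 193 pairs: in the conductor-like model of acetonitrile the ranking comes out the same in 174, opposite in none, too close to call in 19; this pair is part of that count.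

Looking ahead to the next pair of this class, the difference in the gas phase is kept as the estimate in the conductor-like model of acetonitrile, with 1.0 kcal/mol either way covering eight cases out of ten; in 174 of the 193 ranked pairs the lower member stays the same; one reaction energy alone shifts by 5.4 kcal/mol in the median, at least double the 0.4 kcal/mol of a difference; the counts compare one setting with the other and give no verdict on the continuum model.

The rule, applied to this pair, misses by 2.0 kcal/mol, outside the 1.0 kcal/mol allowed; in the gas phase the lower reaction energy belongs to the cyclopropyl member; in the conductor-like model of acetonitrile the call is too close.

How often such an estimate holds was counted on some computed cases of the class; for further cases it may hold less often.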